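`CC(=O)[C:7]1=[CH:1][C@@H:3]2CC[C@H:6]1[C:2]2=[O:8]`

The bonds at issue are C3-C2, C6-C2, C3-C1, C7-C6, C1-C7 and C2-O8, all in the reaction `CC(=O)[C:7]1=[CH:1][C@@H:3]2CC[C@H:6]1[C:2]2=[O:8]>>CC(=O)[C:7]1=[CH:6]CC[CH:3]=[CH:1]1.[C-:2]#[O+:8]`. The step drawn here, read from left to right, is a cheletropic loss of carbon monoxide from a cyclic ketone to a diene. The reactant `CC(=O)[C:7]1=[CH:1][C@@H:3]2CC[C@H:6]1[C:2]2=[O:8]` is a bridged bicyclic ketone with seven ring carbons. C3 and C6 are its two bridgeheads, each bearing one hydrogen and each a stereocentre as drawn. Three bridges join them. The shortest is the carbonyl carbon C2 alone, which carries O8. A second is a pair of methylene groups without labels. The third is the pair C1 and C7, joined by a double bond, with C1 bound to C3 and C7 bound to C6. C1 bears one hydrogen and C7 bears the acetyl group, whose own bonds are drawn alike on both sides. Leaving out C2, the remaining ring atoms make up a six-membered carbocycle, and C2 spans it from C3 to C6.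

Two bonds break, C3-C2 and C6-C2, and both belong to C2. This carbon departs with O8 as the small product `[C-:2]#[O+:8]`, in which C2-O8 rises to a triple bond as drawn, with a formal negative charge on C2 and a formal positive charge on O8. No bond forms between atoms that were apart in the reactant. Inside the carbocycle, C3-C1 rises to a double bond, C7-C6 rises to a double bond, and C1-C7 drops to a single bond. The new ring compound `CC(=O)[C:7]1=[CH:6]CC[CH:3]=[CH:1]1` has two double bonds linked through C1-C7, and C3 and C6 are now doubly bonded carbons with one hydrogen each, stereocentres no longer.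

Geometries from B3LYP-D3(BJ)/def2-SVP; on them electronic energies in the gas phase, barriers from the reactant at its lowest located minimum. -0.6 kcal/mol: by so much this step's barrier moves from B3LYP/def2-SVP, 33.3 kcal/mol, to B3LYP-D3(BJ)/def2-SVP, 32.7 kcal/mol. That move has a median of -1.1 kcal/mol in its class (378 steps computed alike) and runs from -1.8 kcal/mol to -0.6 kcal/mol in eight of ten: this step lies at the upper edge of that span. The barrier at B3LYP/def2-SVP with the class's median added came within 0.7 kcal/mol of the barrier at B3LYP-D3(BJ)/def2-SVP in eight of ten or more of these steps: allow for as much on a next step of the class. Tried on this step: 32.2 kcal/mol expected, 32.7 kcal/mol found at B3LYP-D3(BJ)/def2-SVP: off by 0.5 kcal/mol, inside the allowance.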